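Question: for the addition of `O=[C:8]=[CH:4]Cl` to `[CH:2]1=[CH:7]OCCC1` giving `O=C1[C@H](Cl)[C@H]2CCCO[C@@H]12`, how high is the barrier, how long are the two new bonds at the saddle point, and where on the way does that saddle point lie?

The forecaster thought at once of a cycloaddition that builds a four-membered ring onto the ring of the second molecule. It reasoned that the middle carbon of the first molecule, C8, would meet the double bond of the other molecule end-on. The forecaster pictured the outer carbon, C4, swinging into place afterwards and expected its bond to come late. The oxygen next to C7 was mistakenly thought to steady positive charge growing on that carbon (it would do so for attack at C2, the nucleophilic end, but attack at C7 puts the charge on C2), and the oxygen on C8 was expected to take up negative charge. From this partly mistaken picture, the forecaster inferred that C8-C7 should be the shorter contact at the saddle point, and that C4-C2 should still be a long one. The forecaster argued that the chlorine on C4 would sharpen the appetite of the first molecule for electrons, and it judged the other molecule to be a willing supplier. The forecaster concluded that the climb should be a gentle one for a reaction between two free molecules. With one bond expected to be advanced and the other expected to be only starting, the forecaster judged that the saddle point would lie in the middle of the way.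

Now the structures themselves. As drawn, C4-C2 forms and C8-C7 forms, which closes the new ring. C4-C8 drops to a single bond, and C7-C2 drops to a single bond as well. To name the molecules: partner A is `O=[C:8]=[CH:4]Cl`, which bears C4 and C8, and partner B is `[CH:2]1=[CH:7]OCCC1`, which bears C2 and C7.

The geometry comes before the energy. The optimised saddle point has C4-C2 measuring 2.57 Å at the transition state. On this contact, the forecast of 2.50 Å for C4-C2 was 0.07 Å too short, which counts as a hit. The other contact of the same structure shows C8-C7 measuring 1.74 Å. The forecast of 1.90 Å for C8-C7 was 0.16 Å too long. For scale, both end alike in the ring: the calculation finds C4-C2 measuring 1.55 Å at the product end of the path and C8-C7 measuring 1.55 Å.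

How far have the bonds come in terms of bond order? A word on the definitions: the charges are IAO charges and the bond orders are of Wiberg's kind, in the IAO basis, at B3LYP-D3(BJ)/def2-SVP. By that count C8-C7 has covered 66% of the way to its product bond order at the transition state, while C4-C2 has covered 27% of the way to its product bond order. The two bonds that were double in the starting molecules appear with a C4-C8 bond order of 1.35 and a C7-C2 bond order of 1.23. Electrons have moved between the molecules too: partner A has taken up 0.25 e of charge at the transition state. Over both new bonds, on average the two forming bonds stand at 46% of their change in bond order at the transition state. As to the place of the saddle point, the blind forecast that the transition state would be central holds: the transition state is central.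

What remains is the height. The convention for the energies: the level is ωB97M-V/def2-TZVP//B3LYP-D3(BJ)/def2-SVP in the gas phase and the energies are given in electronic energy, unless something else is named; a barrier is counted from the separated molecules. A split of the climb is available at the level of the geometry, where the 28.0 kcal/mol of electronic energy to distort partner A, the 16.2 kcal/mol of electronic energy to distort partner B and the electronic interaction energy of -26.1 kcal/mol between them add up to the barrier of 18.1 kcal/mol in electronic energy above the separated molecules at B3LYP-D3(BJ)/def2-SVP in the gas phase. With the energy refined on that same geometry, the step has a barrier in electronic energy above the separated molecules at ωB97M-V/def2-TZVP//B3LYP-D3(BJ)/def2-SVP in the gas phase that comes to 23.4 kcal/mol. Against this value, the blind forecast of 12.0 kcal/mol for the barrier in electronic energy above the separated molecules at ωB97M-V/def2-TZVP//B3LYP-D3(BJ)/def2-SVP in the gas phase was 11.4 kcal/mol too low.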